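`C/[N+:3]([CH2-:4])=[CH:7]\C#N.FC(F)(F)[C:5]#[CH:1]>>C[N:3]1[CH2:4][CH:1]=[C:5](C(F)(F)F)[C@@H:7]1C#N`

`C/[N+:3]([CH2-:4])=[CH:7]\C#N.CC[C:5]#[CH:1]>>CC[C:5]1=[CH:1][CH2:4][N:3](C)[C@@H:7]1C#N`

One class holds both reactions shown: taken from left to right as drawn, either one is a 1,3-dipolar cycloaddition of an azomethine ylide to an alkyne.

The trifluoromethyl member and the ethyl member have one and the same ylide on the left-hand side. Its nitrogen, N3, carries a methyl group and a formal plus charge and is double-bonded to the carbon that holds the cyano group, C7. Its other carbon, C4, is a methylene end with the formal minus charge. Beside this ylide, each left-hand side has a terminal alkyne, with C5 triple-bonded to C1 and a hydrogen on C1.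

The right-hand side of each reaction is a single molecule. That molecule is a five-membered ring with one nitrogen in it, and it carries no formal charges. The right-hand side has two bonds that the left-hand side lacks: C7-C5 and C4-C1. No bond is gone outright. C5-C1 is triple on the left and double on the right, and the double bond at the nitrogen is single on the right.

The one group that is changed is the group on C5: trifluoromethyl in the trifluoromethyl member, ethyl in the ethyl member. On the left-hand side it sits directly on C5, an alkyne carbon and an atom whose bonds change. On the right-hand side it sits on that same atom, now a ring carbon bonded to both C7 and C1.

Lower means more negative or less positive, and a lower member is named only where the two differ by more than 1.0 kcal/mol; the reaction energies compared come from the single level B3LYP-D3(BJ)/def2-SVP, for the gas phase; for both members the reaction energy is taken between the separate, relaxed molecules of the two sides, right-hand side less left-hand side; structures are not part of the comparison: reactants and products are those of B3LYP-D3(BJ)/def2-SVP, and so are the harmonic frequencies; the conditions behind a free energy are an ideal gas at 1 atm for each molecule, and 298.15 K; two molecules end as one in both reactions: translation and rotation are given up for vibration, a loss of entropy that the free energy counts and the electronic energy does not.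

The trifluoromethyl member's reaction energy in electronic energy amounts to -79.6 kcal/mol, the ethyl member's to -73.3 kcal/mol, so that the trifluoromethyl member lies 6.3 kcal/mol lower.

The reaction energies in free energy are -62.2 kcal/mol (the trifluoromethyl member) and -55.4 kcal/mol (the ethyl member): a difference of 6.8 kcal/mol, and the trifluoromethyl member lies lower.

The ethyl member's reaction energy less the trifluoromethyl member's equals the energy of an exchange on paper, in which the ethyl member's reaction runs forwards and the trifluoromethyl member's backwards.

As the kind of energy changes, the trifluoromethyl member's reaction energy shifts by +17.4 kcal/mol, the ethyl member's by +17.9 kcal/mol; the difference between the two changes by 0.5 kcal/mol, from +6.3 kcal/mol to +6.8 kcal/mol.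

In this class, where 545 pairs of 374 reactions are counted, one reaction energy shifts by 17.7 kcal/mol and a pair's difference by 0.7 kcal/mol (median sizes); in eight pairs out of ten the difference changes by 1.6 kcal/mol at most; of 468 pairs with a lower member in electronic energy, that member is still the lower in free energy in 429, the other one in none, and the call is too close in 39; this pair is part of that count.

Looking ahead to the next pair of this class, take the difference in free energy to be its value in electronic energy: within 1.6 kcal/mol of that value eight times out of ten; of the 468 ranked pairs the ranking survives in 429; single reaction energies are shifted at least twice as much, 17.7 kcal/mol against 0.7 kcal/mol in the median; the counts compare one setting with the other and give no verdict on the harmonic treatment.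

The rule, applied to this pair, misses by 0.5 kcal/mol, within the 1.6 kcal/mol allowed; and the trifluoromethyl member keeps the lower reaction energy from electronic energy to free energy.

How often such an estimate holds was counted on some computed cases of the class; for further cases it may hold less often.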